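Notes to self on `C#C[C:2](=O)[CH2:3][CH:1](C)[CH2:5]N>>C[CH:1]=[CH2:3].C#C[C:2](=O)[CH2:5]N`. Reading the reactant `C#C[C:2](=O)[CH2:3][CH:1](C)[CH2:5]N` as drawn: C2 is a ketone carbon that carries an ethynyl group on one side and the methylene C3 on the other. C3 is bonded to C1, which bears a methyl group and the methylene C5. C5 carries the amino group. The products are propene, `C[CH:1]=[CH2:3]`, and the amino ketone `C#C[C:2](=O)[CH2:5]N`.

Setting reactant and products side by side gives the bond list. C5-C2 forms. C1-C5 breaks. C3-C2 breaks. C1-C3 rises to a double bond. The four reacting atoms C1, C3, C2 and C5 make a ring of four at the saddle point.

What would one expect from the structures alone? The forecaster reasoned that moving a saturated carbon across a four-atom array should be costly, because the migrating carbon would have to keep partial bonds to two centres with poor overlap. It thought that the ketone carbon would act as a good acceptor and that the amino group would steady the migrating carbon, so the cost should be softened somewhat while the barrier was expected to stay high. The forecaster expected both partial bonds to C5 to be long. Because it thought the ketone carbon a strong acceptor, it expected C5-C2 to be marginally the shorter of the two and slightly further along than C1-C5.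

Bond orders (Wiberg, IAO basis) and IAO charges are ours, at B3LYP-D3(BJ)/def2-SVP on the geometries of the RGD1 data set. The saddle point and the energies are that set's own: electronic energies at B3LYP-D3/TZVP in the gas phase, each side as the set optimised it, each molecule on its own. The set assigned the saddle point to this reaction with a trained classifier, and it reports no path followed from it at a DFT level.

How long are the three partial bonds? The calculation gives lengths of 1.92 Å for C5-C2 and 2.48 Å for C1-C5 and 1.61 Å for C3-C2 at the transition state. On the forming bond: the forecast of 2.17 Å for C5-C2 came out 0.25 Å too long. On the breaking bond to C5: the forecast of 2.22 Å for C1-C5 came out 0.26 Å too short.

How far has each bond come? In shares of bond-order change, C5-C2 stands at 59% of its change in bond order, and C1-C5 stands at 81% of its change in bond order. For the third bond, C3-C2 stands at 18% of its change in bond order. The calculation finds that at the transition state, C3-C2 is less advanced than C1-C5, and also that C5-C2 is further along than C3-C2 at the transition state. On the two bonds to C5: the blind forecast that C5-C2 would be further along than C1-C5 at the transition state has the numbers leaning against it: they put C1-C5 ahead, though not by enough on every measure for a firm call. The coming alkene bond shows a bond order of 1.12 for C1-C3 at the transition state. Overall, the transition state is central, and the calculation gives a synchronicity of 0.67 at the transition state.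

How high is the climb? The calculation gives a barrier above the reactant that comes to 88.9 kcal/mol. On that height: the blind forecast of 62.0 kcal/mol for the barrier came out 26.9 kcal/mol too low. Comparing the two sides, the calculation gives a 21.9 kcal/mol reaction energy. For the way back it gives a reverse barrier above the separate products that comes to 67.0 kcal/mol.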